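`C[SiH:6](C)[CH2:8]/[CH:5]=[CH:4]/c1ccc(F)cc1>>C[SiH:6](C)[C@@H:4](c1ccc(F)cc1)[CH:5]=[CH2:8]`

`CC(C)(C)/[CH:4]=[CH:5]/[CH2:8][SiH:6](C)C>>CC(C)(C)[C@H:4]([SiH:6](C)C)[CH:5]=[CH2:8]`

The two reactions shown share their class: either one, taken from left to right as drawn, is a 1,3-silyl shift of an allylsilane.

The 4-fluorophenyl member and the tert-butyl member share one frame: a silicon atom, Si6, carrying two methyl groups and a hydrogen, and a three-carbon chain running C8, C5, C4. On the left-hand side of each reaction stands the allylsilane, with Si6 on the methylene carbon C8 and a double bond between C5 and C4. On the right-hand side stands the rearranged isomer, with Si6 on C4 and a vinyl group made up of C5 and C8, whose methylene end is C8. C4 is a stereocentre there, as drawn. In both members the Si6-C4 bond forms and the Si6-C8 bond breaks. C8-C5 rises to a double bond, and C5-C4 drops to a single bond.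

The one group that changes is the group on C4. It sits directly on that atom on both sides, and C4 is one of the atoms whose bonds change. In the 4-fluorophenyl member a benzene ring is attached there, and its fluorine stands further off, on the ring carbon opposite the point of attachment. In the tert-butyl member the atom attached to C4 is a carbon bearing three methyl groups.

A reaction energy is, for both members, the difference between the reactant and the product, each at its lowest located minimum, left-hand side subtracted from right-hand side; the level B3LYP-D3(BJ)/def2-SVP and the gas phase are common to the four reaction energies; lower means further towards the negative; at 1.0 kcal/mol or less apart, two reaction energies are too close to call; neither kind of energy has structures of its own: structures and harmonic frequencies are those of B3LYP-D3(BJ)/def2-SVP; free energy is meant at 298.15 K, with each molecule as an ideal gas at 1 atm.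

Taken in electronic energy, the reaction energy is 5.6 kcal/mol in the 4-fluorophenyl member's case and 4.2 kcal/mol in the tert-butyl member's: a difference of 1.4 kcal/mol, and the tert-butyl member lies lower.

The 4-fluorophenyl member has a reaction energy of 5.9 kcal/mol in free energy, the tert-butyl member one of 5.8 kcal/mol: too close to call, the difference being 0.1 kcal/mol.

The difference, the tert-butyl member's reaction energy less the 4-fluorophenyl member's, is itself a reaction energy: that of a formal exchange, the tert-butyl member's reaction run forwards and the 4-fluorophenyl member's run backwards.

The 4-fluorophenyl member's reaction energy shifts by +0.3 kcal/mol between electronic energy and free energy; the tert-butyl member's shifts by +1.6 kcal/mol; the difference was -1.4 kcal/mol and becomes -0.1 kcal/mol: a change of 1.3 kcal/mol.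

The count for this class covers 241 pairs built from 183 reactions: 0.4 kcal/mol is the median size of a difference's change, 0.4 kcal/mol that of a reaction energy's shift; in eight pairs out of ten the change is 0.9 kcal/mol or less; ranking is possible in electronic energy for 133 pairs: in free energy the ranking comes out the same in 111, opposite in none, too close to call in 22; this pair is part of that count.

On a further pair from this class, the difference in free energy can be put equal to the one in electronic energy, a rule that is off by 0.9 kcal/mol or less eight times out of ten; the ranking is kept in 111 of 133 ranked pairs; here the difference is no steadier than a single reaction energy, whose median shift is 0.4 kcal/mol against 0.4 kcal/mol; the counts compare one setting with the other and give no verdict on the harmonic treatment.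

Carried over unchanged, this pair's difference would be off by 1.3 kcal/mol, outside the 0.9 kcal/mol allowed; the tert-butyl member lies lower in electronic energy, while in free energy no lower member can be named.

How often such an estimate holds was counted on some computed cases of the class; for further cases it may hold less often.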